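In `CC[N+:6](=[CH2:7])[O-:3].C1[CH:9]=[CH:2]1>>CC[N:6]1[CH2:7][C@H:9]2C[C@H:2]2[O:3]1` two bonds form, C7-C9 and O3-C2, and nothing has to be broken outright: C7-N6 drops to a single bond, and C9-C2 drops to a single bond. As drawn, from left to right, this step is a 1,3-dipolar cycloaddition of a nitrone to an alkene.

The nitrone is the molecule on the left. Its nitrogen, N6, carries an ethyl group and a formal positive charge. N6 is double-bonded to C7, a methylene end with two hydrogens and no other group, and single-bonded to O3, which carries a formal negative charge. The three atoms that react therefore run C7, N6, O3, with carbon at one end and oxygen at the other. N6-O3 is drawn as a single bond on both sides of the arrow.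

The alkene is cyclopropene, a three-membered ring of carbon atoms. C9 and C2 are its two doubly bonded carbons, each with one hydrogen and no substituent, and the third ring carbon, unlabelled, is a methylene joined to both. Nothing on the ring tells C9 from C2 as drawn; the labels record that C7 joins C9 and O3 joins C2.

At the saddle point the reacting atoms C7, N6, O3, C2 and C9 form a ring of five atoms, and the transition state is endo.

The product is `CC[N:6]1[CH2:7][C@H:9]2C[C@H:2]2[O:3]1`, with a new five-membered ring of N6, C7, C9, C2 and O3 that shares the C9-C2 bond with the remaining three-membered ring. The formal charges are gone, N6 keeps its ethyl group, and C9 and C2 each keep one hydrogen and are now stereocentres.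

Electronic energies in the gas phase, barriers from the complex of the two partners; both levels on geometries from B3LYP-D3(BJ)/def2-SVP. Counted from the separated molecules this step's barrier at B3LYP-D3(BJ)/def2-SVP is 1.9 kcal/mol: the two first bind to a complex 5.3 kcal/mol below them, and it is from that complex that the climb to the saddle point starts; so the barriers here count from it. The depth of the complex is no sharp number here: in a double-zeta basis close partners borrow each other's basis functions, and that lowers both the complex and the transition state by a few kcal/mol against the separated molecules. Between B3LYP-D3(BJ)/def2-SVP and B3LYP-D3(BJ)/def2-TZVP this step's barrier moves by +2.1 kcal/mol: from 7.2 kcal/mol to 9.3 kcal/mol. Over 386 steps of the class, computed alike, that change has a median of +2.5 kcal/mol; its middle eight tenths run from +1.7 kcal/mol to +3.1 kcal/mol: this step lies inside that span. Add the class's median to a barrier at B3LYP-D3(BJ)/def2-SVP: in eight of ten or more of these steps the sum lay within 0.8 kcal/mol of the barrier at B3LYP-D3(BJ)/def2-TZVP; on a next step of the class allow for as much. For this step too the sum came within the allowance: 9.7 kcal/mol, 0.4 kcal/mol from its barrier at B3LYP-D3(BJ)/def2-TZVP; taken as it is, the barrier at B3LYP-D3(BJ)/def2-SVP misses that at B3LYP-D3(BJ)/def2-TZVP by 2.1 kcal/mol; this step is itself among the 386 steps counted.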